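`C/[C:1](N)=[C:8](/N)[CH2:7][OH:3]`

A: Start with the groups. C1 carries a methyl group and an amino group, C8 carries a second amino group, and C7 is a methylene carbon next to C8 that bears the hydroxyl oxygen O3. The step as drawn is `C/[C:1](N)=[C:8](/N)[CH2:7][OH:3]>>C[C:1](N)([OH:3])[C:8](N)=[CH2:7]`.

B: Which bonds must change?

A: C1-O3 forms and C7-O3 breaks. C8-C1 drops to a single bond and C7-C8 rises to a double bond. The hydroxyl group moves from one end of the three-carbon unit to the other, and the reacting atoms C1, C8, C7 and O3 form a ring of four atoms at the transition state.

B: What would one expect from the structures alone?

A: The forecaster reasoned that the amino group on C1 would take up the positive charge as C7-O3 stretched. It reasoned that the departure of the oxygen from C7 should lead, and that C1-O3 would form only once charge had built on C1.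

B: And the profile?

A: The forecaster pictured a charge-separated arrangement that would persist for a while, which should give two stages. The forecaster assumed that the cyclic geometry would raise the barrier and that the amino groups would lower it again. It concluded that the transition state would be central.

B: Then to the calculation. What are its terms?

A: Here barriers are counted from the minimum at the reactant end of the path; unless something else is named they are given in electronic energy, in the gas phase, at B3LYP-D3(BJ)/def2-SVP, and the bond orders are of Wiberg's kind, in the IAO basis.

B: Where do C7-O3 and C1-O3 stand on the climb?

A: 25% into the stretch of the path in which the bonds change, the electronic energy at B3LYP-D3(BJ)/def2-SVP in the gas phase stands at 51.1 kcal/mol above the minimum at the reactant end of the path; C1-O3 is 2.53 Å long (bond order 0.12), C7-O3 is 2.07 Å long (0.53).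

B: Where does the transition state lie?

A: The transition state lies at 41% of the stretch of the path in which the bonds change.

B: How high is it?

A: The calculation gives a 57.1 kcal/mol barrier in electronic energy above the minimum at the reactant end of the path at ωB97M-V/def2-TZVP//B3LYP-D3(BJ)/def2-SVP in the gas phase. The path itself carries a 58.0 kcal/mol barrier in electronic energy above the minimum at the reactant end of the path at B3LYP-D3(BJ)/def2-SVP in the gas phase. The blind forecast of 38.0 kcal/mol for the barrier in electronic energy above the minimum at the reactant end of the path at B3LYP-D3(BJ)/def2-SVP in the gas phase was 20.0 kcal/mol too low.

B: Do C7-O3 and C1-O3 change together or one after the other?

A: The blind forecast that C7-O3 would change before C1-O3 along the path holds: along the path C7-O3 changes before C1-O3. C7-O3 reaches half of its change at 28% of the stretch of the path in which the bonds change, while C1-O3 reaches half of its change at 66% of that stretch.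

B: And the shape of the path?

A: The blind forecast that the path would run in two stages does not hold: the path runs in one stage.

B: How far have the bond changes come at the transition state?

A: The blind forecast that the transition state would be central holds: judged by how far the bond changes have come at the transition state, 46% on average (under 40% early, over 60% late), the transition state is central; the per cent of the stretch says where it lies on the way, which is another measure. At the transition state, C7-O3 is further along than C1-O3.

B: And C1-O3 further along the path?

A: 74% into the stretch of the path in which the bonds change, the electronic energy at B3LYP-D3(BJ)/def2-SVP in the gas phase stands at 38.8 kcal/mol above the minimum at the reactant end of the path; C1-O3 is 1.96 Å long (bond order 0.57), C7-O3 is 2.63 Å long (0.08). The point at 74% of that stretch is not the path's end: its energy stands 47.8 kcal/mol above the minimum at the product end of the path. The step has a reaction energy of -9.0 kcal/mol in electronic energy between the minima at the two ends of the path at B3LYP-D3(BJ)/def2-SVP in the gas phase.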